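`O=[C:8](O)[NH2:2].CO[C:7](C)=[CH2:4]`

Start with the groups on the reacting atoms, as drawn. C8 is the carbonyl carbon of carbamic acid and bears a hydroxyl group and the amino nitrogen N2, which carries two hydrogens. C7, in the other molecule, bears a methoxy group and a methyl group and is double-bonded to the methylene end C4. Neither molecule holds a ring, and neither carries a formal charge. The step as drawn: `O=[C:8](O)[NH2:2].CO[C:7](C)=[CH2:4]>>CO[C:7](C)([C:8](=O)O)[CH2:4][NH2:2]`. What changes in this step is this: a carbon-carbon bond forms, a carbon-nitrogen bond forms, a carbon-nitrogen bond breaks and a carbon-carbon double bond becomes a single bond; the class of this step holds steps that start from two molecules, taken from a public data set and computed anew, that share one pattern of such changes with it. The class takes in which changing bonds share an atom and leaves out all else in a structure; in size the members go up to 10 non-hydrogen atoms. Two neutral molecules go in and one comes out. C8-N2 breaks, so the amino group leaves the carbonyl carbon, and C4-N2 forms at the methylene end of the alkene. C7-C8 forms at the alkene carbon that holds the methoxy group, which links two carbons that both carry oxygen. C7-C4 drops to a single bond. Each of C7, C8, N2 and C4 sits in two of the four changing bonds, and at the saddle point these reacting atoms form a ring of four atoms. In the product, C7 is a saturated carbon bearing the methoxy group, the methyl group, the carboxylic acid group and C4, and C4 is a methylene carbon bearing the amino group. Barriers from the separated molecules, in electronic energy, in the gas phase, on geometries optimised at B3LYP-D3(BJ)/def2-SVP. Between B3LYP-D3(BJ)/def2-SVP and ωB97M-V/def2-TZVP this step's barrier moves by +4.7 kcal/mol: from 66.6 kcal/mol to 71.3 kcal/mol. Of its class 217 steps are computed alike: for them that move has a median of +3.7 kcal/mol, and eight of ten lie between +2.1 kcal/mol and +5.5 kcal/mol: this step lies inside that span. An estimate for a next step of the class computed alike: its barrier at B3LYP-D3(BJ)/def2-SVP and the class's median on top, 1.8 kcal/mol either way, for the barrier at ωB97M-V/def2-TZVP; eight of ten or more of the counted steps bear that out. Left as it stands, this step's 66.6 kcal/mol at B3LYP-D3(BJ)/def2-SVP lies 4.7 kcal/mol from its barrier at ωB97M-V/def2-TZVP; the class's median added gives a sum of 70.3 kcal/mol, 1.0 kcal/mol away: within the allowance. This step is one of the 217 steps counted.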